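At the reactant end of the path stand two molecules, each with its bonds as drawn. The reaction, with its reacting atoms labelled, is `C[N-:5][N+:3]#[C:4]c1ccccc1.C[C:7]#[C:2]C=O>>C[n:5]1[n:3][c:4](-c2ccccc2)[c:7](C)[c:2]1C=O`. As drawn, from left to right, this step is a 1,3-dipolar cycloaddition of a nitrile imine to an alkyne.

In `C[N-:5][N+:3]#[C:4]c1ccccc1`, three atoms stand in a row. N5 bears a methyl group and the negative formal charge. N3, in the middle, bears the positive formal charge. C4 is joined to N3 by a triple bond and bears the phenyl ring. In `C[C:7]#[C:2]C=O`, C7 and C2 are joined by a triple bond; C7 bears a methyl group and C2 bears the formyl group.

The product is `C[c:7]1[c:4](-c2ccccc2)[n:3][n:5](C)[c:2]1C=O`, which holds a five-membered ring with two nitrogen atoms side by side. Reading the labels across the arrow, each end of the row of three atoms meets one end of the triple bond of the partner: C4 goes to C7, and N5 goes to C2. So two new bonds form, C4-C7 and N5-C2. The ring runs through N5, N3, C4, C7 and C2, and every substituent stays on the atom that carried it. C4-N3 and C7-C2, each drawn as a triple bond in the reactants, are bonds of the ring in the product.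

Numbers enter the account from here on. In what follows, energies are given in electronic energy at B3LYP-D3(BJ)/def2-SVP in the gas phase, unless something else is named, and a barrier is counted from the complex of the two partners. Likewise, the charges are IAO charges and the bond orders are of Wiberg's kind, in the IAO basis.

Look at the pair C4 and C7, and at the pair N5 and C2. 2% into the stretch of the path in which the bonds change, the electronic energy at B3LYP-D3(BJ)/def2-SVP in the gas phase stands at 6.8 kcal/mol above the complex of the two partners; C4-C7 is 2.53 Å long (bond order 0.10), N5-C2 is 2.75 Å long (0.04).

How high is the barrier between the two ends of this step? The calculation gives a barrier of 9.4 kcal/mol at B3LYP-D3(BJ)/def2-SVP in the gas phase, in electronic energy, above the complex of the two partners. Beside it stands a barrier of 10.8 kcal/mol at ωB97M-V/def2-TZVP//B3LYP-D3(BJ)/def2-SVP in the gas phase, in electronic energy, above the complex of the two partners.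

Where does the transition state lie? The transition state is reached at 20% of the stretch of the path in which the bonds change.

How far have the two forming bonds come at that saddle point? At the transition state the two forming bonds stand, on average, at 16% of their change in bond order; under 40% counts as early and over 60% as late, so it is early; the per cent of the stretch measures something else, the place on the way.

Do C4-C7 and N5-C2 change together, or one after the other? Along the path N5-C2 lags behind C4-C7. In numbers, C4-C7 reaches half of its change at 38% of the stretch of the path in which the bonds change, and N5-C2 reaches half of its change at 65% of that stretch.

Look again at C4 and C7, and at N5 and C2. 98% into the stretch of the path in which the bonds change, the electronic energy at B3LYP-D3(BJ)/def2-SVP in the gas phase stands at 71.4 kcal/mol below the complex of the two partners; C4-C7 is 1.45 Å long (bond order 1.22), N5-C2 is 1.44 Å long (1.14). The point at 98% of that stretch is not the path's end: its energy stands 31.8 kcal/mol above the minimum at the product end of the path. The step comes out with a -103.2 kcal/mol reaction energy at B3LYP-D3(BJ)/def2-SVP in the gas phase, in electronic energy, between the minima at the two ends of the path.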